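Notes to self on `C/[C:6](N)=[C:3](/C)C[CH:4]=O>>C[CH:6](N)[C:3]1(C)C[C:4]1=O`. Bond bookkeeping: C6-H4 forms, C3-C4 forms, C4-H4 breaks. The C6-C3 double bond of the reactant drops to a single bond.

Reading the reactant `C/[C:6](N)=[C:3](/C)C[CH:4]=O`: C4 is the aldehyde carbon and H4 is the hydrogen on it. C3 is the alkene carbon that carries a methyl group and the methylene link to C4. C6 is the other alkene carbon, with a methyl group and the amino group. In the product `C[CH:6](N)[C:3]1(C)C[C:4]1=O`, the former H4 sits on C6, and C3 is bonded to C4. C3, the methylene carbon and C4 are now joined in a ring of three carbons, with the carbonyl oxygen still on C4.

At the saddle point the reacting atoms H4, C4, C3 and C6 form a ring of four atoms. The saddle point and the minima on both sides were optimised at B3LYP-D3(BJ)/def2-SVP; every other level named below is a single point on those geometries.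

Questions to keep open while reading on. How high is the barrier for this step? What does the reaction energy come to? How far does each number differ from level to level?

Convention for the energies: what follows is electronic energy at B3LYP-D3(BJ)/def2-SVP in the gas phase wherever nothing else is named, with each barrier counted from the minimum at the reactant end of the path.

Starting with the geometry's own level, the climb to the saddle point comes out as a barrier in electronic energy above the minimum at the reactant end of the path at B3LYP-D3(BJ)/def2-SVP in the gas phase that comes to 67.3 kcal/mol. Between the two ends, the calculation finds a reaction energy of 22.3 kcal/mol in electronic energy between the minima at the two ends of the path at B3LYP-D3(BJ)/def2-SVP in the gas phase.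

Next level, same structures. The single points yield a barrier in electronic energy above the minimum at the reactant end of the path at M06-2X/def2-TZVP//B3LYP-D3(BJ)/def2-SVP in the gas phase that comes to 67.4 kcal/mol. As for the shift, going from B3LYP-D3(BJ)/def2-SVP to M06-2X/def2-TZVP//B3LYP-D3(BJ)/def2-SVP, in electronic energy in the gas phase, moves the barrier, counted from the minimum at the reactant end of the path, by 0.1 kcal/mol, which counts as about the same. For product against reactant there is a reaction energy of 19.7 kcal/mol in electronic energy between the minima at the two ends of the path at M06-2X/def2-TZVP//B3LYP-D3(BJ)/def2-SVP in the gas phase.

Third level. Here the computed result is a barrier in electronic energy above the minimum at the reactant end of the path at ωB97M-V/def2-TZVP//B3LYP-D3(BJ)/def2-SVP in the gas phase that comes to 68.1 kcal/mol. The two ends are separated by a reaction energy of 19.8 kcal/mol in electronic energy between the minima at the two ends of the path at ωB97M-V/def2-TZVP//B3LYP-D3(BJ)/def2-SVP in the gas phase. For the barrier, going from B3LYP-D3(BJ)/def2-SVP to ωB97M-V/def2-TZVP//B3LYP-D3(BJ)/def2-SVP, in electronic energy in the gas phase, moves the barrier, counted from the minimum at the reactant end of the path, by 0.9 kcal/mol, which counts as about the same.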